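Question: what changes between the two structures of this step, and where does the step stand within its class?

In `C[C:8]1(C)[CH:7]=[CH:3][C:2]([N+](=O)[O-])=[CH:6][S:1]1>>C[C:8](C)=[CH:7]/[CH:3]=[C:2](/[N+](=O)[O-])[CH:6]=[S:1]`, two methyl groups sit on C8 and a nitro group sits on C2, while C3, C6 and C7 each carry one hydrogen. As drawn, from left to right, this step is a six-electron ring opening of a 2H-thiopyran, in which the bond from sulfur to the saturated ring carbon breaks, to an open-chain thiocarbonyl compound with a cis middle double bond.

The reactant is a six-membered ring of one sulfur atom and five carbon atoms, in which S1 is bonded to C8 and C6 by single bonds. Its two ring double bonds, C7-C3 and C2-C6, are joined through the single bond C3-C2. The product has no ring, and S1 stands at the end of an open chain with C6 as its one neighbour. The two molecules are isomers. S1-C8 is the one bond that is gone on the product side, and every bond of the product joins atoms that are already bonded in the reactant. S1-C6 rises to a double bond, C8-C7 rises to a double bond and C3-C2 rises to a double bond. C7-C3 drops to a single bond and C2-C6 drops to a single bond. C8 has four neighbours on the left and three on the right, two of them its methyl groups. On the right, the nitro group stands on a doubly bonded C2, and C6 bears one hydrogen beside its double bond to sulfur.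

One set of geometries, optimised at B3LYP-D3(BJ)/def2-SVP, serves both levels; a reaction energy is the difference between the reactant and the product, each at its lowest located minimum; the energies are electronic, in the gas phase. At B3LYP/def2-SVP this step's reaction energy is 10.2 kcal/mol; at B3LYP-D3(BJ)/def2-SVP it is 13.7 kcal/mol: the reaction energy shifts by +3.5 kcal/mol. Among the 290 steps counted for this class, shifts run from +1.4 kcal/mol to +4.0 kcal/mol in eight cases of ten, with a median of +2.7 kcal/mol; this step is among those counted and lies inside that span. On a further step of the class, the reaction energy at B3LYP-D3(BJ)/def2-SVP is estimated as the one at B3LYP/def2-SVP plus 2.7 kcal/mol, usually to within 1.3 kcal/mol, that span's farthest reach from its median; that margin is on the change of level alone. This step by the rule: 10.2 kcal/mol plus 2.7 kcal/mol comes to 12.9 kcal/mol; at B3LYP-D3(BJ)/def2-SVP the calculation gives 13.7 kcal/mol, 0.8 kcal/mol away, inside the margin.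

How often such an estimate holds was counted on some computed cases of the class; for further cases it may hold less often.

This step's reaction energy is better taken from ωB97M-V/def2-TZVP, which on the same geometries gives +20.7 kcal/mol.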